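The ethoxy member: `CCO[C:2]1=[CH:5][C@@H:9]2O[C@H:6]1[CH:8]=[CH:4]2>>CCO[C:2]#[CH:5].o1[cH:9][cH:4][cH:8][cH:6]1`. The fluoro member: `F[C:2]1=[CH:5][C@H:9]2O[C@@H:6]1[CH:8]=[CH:4]2>>F[C:2]#[CH:5].o1[cH:9][cH:4][cH:8][cH:6]1`. The pair shown is made of two reactions of a single class: from left to right as drawn, a retro-Diels-Alder loss of an alkyne from a 7-oxanorbornadiene to a furan each time.

One group separates the two structures: on C2, the ethoxy member carries an ethoxy group, attached through its oxygen, and the fluoro member carries a fluorine atom. On the left-hand side of each reaction stands one bicyclic molecule. Its bridgehead carbons are C6 and C9; a single oxygen joins them directly, and two-carbon bridges join them through C2 and C5 and through C8 and C4, each bridge a double bond. On the right-hand side stand two molecules: an alkyne built from C2 and C5, and a furan whose ring holds the oxygen with C9, C4, C8 and C6. In both members, C9-C5 and C6-C2 break, and no bond joins two atoms that are unbonded on the left-hand side. C9-C4 and C8-C6 rise to double bonds, C4-C8 drops to a single bond, and C2-C5 is a triple bond on the right-hand side. The changed group sits directly on C2, an atom whose bonds change, and next to C5 on both sides. On the right-hand side it stands on the alkyne, and the furan, which carries neither group, is one and the same molecule for both members.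

A difference of 1.0 kcal/mol or less is too close to call; above that, the lower reaction energy is the more negative or less positive one; for both members the reaction energy is taken between the separate, relaxed molecules of the two sides, right-hand side less left-hand side; reactants and products keep their gas-phase structures, and the solvent model is applied to these in a single-point calculation; neither the kind of energy nor the level changes: each number is an electronic reaction energy at B3LYP-D3(BJ)/def2-SVP. In the gas phase the ethoxy member shows a reaction energy of 20.2 kcal/mol, the fluoro member one of 23.4 kcal/mol: a difference of 3.2 kcal/mol, and the ethoxy member lies lower. In a conductor-like polarizable continuum model of acetonitrile, 19.3 kcal/mol is computed as the reaction energy of the ethoxy member, 23.9 kcal/mol as that of the fluoro member; the two differ by 4.6 kcal/mol, with the ethoxy member the lower. The difference, the fluoro member's reaction energy less the ethoxy member's, is what a formal exchange would cost or give: the fluoro member's reaction forwards together with the ethoxy member's backwards. From the gas phase to the conductor-like model of acetonitrile, -0.9 kcal/mol is the shift of the ethoxy member's reaction energy and +0.5 kcal/mol that of the fluoro member's; the difference was +3.2 kcal/mol and becomes +4.6 kcal/mol: a change of 1.4 kcal/mol. For this class the count runs over 202 pairs, which draw on 157 reactions: by size, reaction energies shift by 1.0 kcal/mol in the median and differences change by 0.4 kcal/mol; eight in ten differences change by no more than 0.8 kcal/mol; for the 108 pairs that can be ranked in the gas phase, the ranking in the conductor-like model of acetonitrile is the same in 99, reversed in none and too close to call in 9; this pair was itself counted. For one more pair from the class, the difference in the conductor-like model of acetonitrile can be put equal to the one in the gas phase, a rule that is off by 0.8 kcal/mol or less eight times out of ten; the lower member stays the lower in 99 of 108 pairs that can be ranked; for a single reaction energy the median shift is 1.0 kcal/mol, two times the difference's 0.4 kcal/mol or more; what is measured is the change of medium, not the error of the continuum model. In this pair the difference changes by 1.4 kcal/mol, outside the rule's 0.8 kcal/mol; in the gas phase as in the conductor-like model of acetonitrile, the lower reaction energy belongs to the ethoxy member.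

How often such an estimate holds was counted on some computed cases of the class; for further cases it may hold less often.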